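The forecaster saw the structures of the reaction and no number of the calculation. The reaction as drawn is `c1ccc([C:5]#[N+:6][S-:8])cc1.CS[C:7](C)=[CH2:2]>>CS[C@@:7]1(C)[S:8][N:6]=[C:5](c2ccccc2)[CH2:2]1`. As drawn, from left to right, this step is a 1,3-dipolar cycloaddition of a nitrile sulfide to an alkene. Partner A is `[S-:8][N+:6]#[C:5]c1ccccc1`, which bears C5, N6 and S8, and partner B is `[CH2:2]=[C:7](C)SC`, which bears C2 and C7.

In partner A a phenyl ring stands on C5, and the chain runs from C5 through N6 to S8, with a formal positive charge on N6 and a formal negative charge on S8. In partner B a methyl group and a methylthio group stand on C7, and C2 is a terminal methylene end. The two bonds that form are C5-C2 and S8-C7. The drawn double bond C2-C7 drops to a single bond, and the drawn triple bond C5-N6 drops to a double bond. The product as drawn holds a five-membered ring.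

The forecaster pictured C5 as the electrophilic end of the dipole and S8 as its soft, nucleophilic end. The forecaster pictured C2 as the nucleophilic carbon of the alkene, with its electron density pushed outward by the lone pair of the methylthio sulfur. The forecaster expected C5-C2 to be the shorter of the two forming bonds at the transition state, with a nucleophilic carbon meeting an electrophilic one. The forecaster reasoned that large, polarizable sulfur would bond over long distances, and it thought that the two substituents on C7 would keep S8-C7 long. The forecaster reasoned that a high-energy, readily trapped dipole and a good orbital match with the alkene would make for an easy climb from the complex of the two partners. The forecaster expected a strongly exergonic step, and it concluded that the transition state would lie early, with both forming bonds still long.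

The path runs in one stage, through a saddle point with a single imaginary frequency of 305i cm-1. How long are the forming bonds at that point? The optimised structure has a C5-C2 distance of 2.18 Å at the transition state. The forecast of 2.25 Å for C5-C2 came out 0.07 Å too long, which counts as a hit. On the sulfur side the calculation gives an S8-C7 distance of 3.04 Å. The forecast of 2.70 Å for S8-C7 came out 0.34 Å too short. The ring closes at the other end of the path with a C5-C2 distance of 1.52 Å at the product end of the path and an S8-C7 distance of 1.87 Å.

How far have the bonds come at the saddle point? The bond orders are of Wiberg's kind, in the IAO basis, at B3LYP-D3(BJ)/def2-SVP. The forming bonds show C5-C2 with a bond order of 0.32 at the transition state and S8-C7 with a bond order of 0.17. Among the bonds already present in the partners, the calculation has C5-N6 with a bond order of 2.11 and C2-C7 with a bond order of 1.58. C5-C2 stands at 32% of its change in bond order, and S8-C7 stands at 19% of its change in bond order. The two forming bonds have made 25% of their change in bond order on average. The step has a synchronicity of 0.74 at the transition state. The blind forecast that the transition state would be early holds: the saddle point is early.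

The energies come next. The setting, unless another is named: free energy (harmonic, 1 M), ωB97M-V/def2-TZVP//B3LYP-D3(BJ)/def2-SVP, the gas phase, with a barrier measured from the complex of the two partners. The frontier orbitals of partner A are the HOMO of partner A at -5.7 eV at B3LYP-D3(BJ)/def2-SVP and the LUMO of partner A at -1.9 eV at B3LYP-D3(BJ)/def2-SVP. Those of partner B are the HOMO of partner B at -5.8 eV at B3LYP-D3(BJ)/def2-SVP and the LUMO of partner B at 0.1 eV at B3LYP-D3(BJ)/def2-SVP. The gap from the HOMO of partner A to the LUMO of partner B at B3LYP-D3(BJ)/def2-SVP, 5.8 eV, is larger than the gap from the HOMO of partner B to the LUMO of partner A at B3LYP-D3(BJ)/def2-SVP, 3.9 eV. Distortion and interaction are the next question. The 13.3 kcal/mol of electronic energy to distort partner A, the 5.5 kcal/mol of electronic energy to distort partner B and the electronic interaction energy of -15.9 kcal/mol between them add up to the barrier of 2.9 kcal/mol in electronic energy above the separated molecules at B3LYP-D3(BJ)/def2-SVP in the gas phase. Across the whole step the calculation gives a reaction energy of -36.7 kcal/mol in free energy (harmonic, 1 M) between the minima at the two ends of the path at ωB97M-V/def2-TZVP//B3LYP-D3(BJ)/def2-SVP in the gas phase. The climb itself stands at a barrier of 19.7 kcal/mol in free energy (harmonic, 1 M) above the complex of the two partners at ωB97M-V/def2-TZVP//B3LYP-D3(BJ)/def2-SVP in the gas phase. The blind forecast of 14.0 kcal/mol for the barrier in free energy (harmonic, 1 M) above the complex of the two partners at ωB97M-V/def2-TZVP//B3LYP-D3(BJ)/def2-SVP in the gas phase came out 5.7 kcal/mol too low.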